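Bonds to make and break, by label, in `Cl[C:3]#[N+:6][O-:5].COc1ccc(C[C:2]#[CH:7])cc1>>COc1ccc(C[c:2]2[c:3](Cl)[n:6][o:5][cH:7]2)cc1`: C3-C2 and O5-C7 are the ones to make. As drawn, from left to right, this step is a 1,3-dipolar cycloaddition of a nitrile oxide to an alkyne.

On the breaking side the list is empty: every bond of the two reactants is still there in the product. The nitrile oxide is `[O-:5][N+:6]#[C:3]Cl`, a short chain of chlorine, C3, N6 and O5. C3 carries the chlorine and is triple-bonded to N6. N6 carries the formal plus charge, and O5, singly bonded to N6, carries the formal minus charge. The alkyne is `[CH:7]#[C:2]Cc1ccc(OC)cc1`, with C2 and C7 as its two triple-bonded carbons. C7 is the end of the chain and bears one hydrogen. C2 bears a methylene group, and that methylene links it to a benzene ring with a methoxy group para to the link. Neither the methylene group nor the methoxy group is among the reacting atoms.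

The pairing runs end to end: C3 of the nitrile oxide meets C2, the substituted alkyne carbon, and O5 meets C7, the carbon with the hydrogen. C3-N6 is drawn triple in the nitrile oxide and C2-C7 triple in the alkyne; in the product both are ring bonds. What is new in `COc1ccc(C[c:2]2[cH:7][o:5][n:6][c:3]2Cl)cc1` is a five-membered ring of O5, N6, C3, C2 and C7. C3 now bears the chlorine as a ring substituent, C2 the methylene group with its benzene ring, and C7 its hydrogen, and the formal charges on N6 and O5 are gone.

Geometries from B3LYP-D3(BJ)/def2-SVP; on them electronic energies in the gas phase, barriers from the separated molecules. The barrier of this step: 12.8 kcal/mol at B3LYP/def2-SVP; 5.0 kcal/mol at B3LYP-D3(BJ)/def2-SVP; the move, -7.8 kcal/mol. The class's own record, 117 steps computed alike: a median move of -6.8 kcal/mol, eight of ten from -8.5 kcal/mol to -5.2 kcal/mol: this step lies inside that span. In eight of ten or more of these steps the class's median, added to the barrier at B3LYP/def2-SVP, gave the barrier at B3LYP-D3(BJ)/def2-SVP to within 1.7 kcal/mol: on a next step of the class computed alike allow for that much. For this step the sum is 6.0 kcal/mol and the barrier at B3LYP-D3(BJ)/def2-SVP 5.0 kcal/mol: 1.0 kcal/mol apart, within the allowance; taken as it is, the barrier at B3LYP/def2-SVP misses that at B3LYP-D3(BJ)/def2-SVP by 7.8 kcal/mol; this step is itself among the 117 steps counted.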